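Take a look at the step on the board: `O=C1O[C@@H](CO)CN1c1ccc(-c2c(F)cc(F)c(OC[CH:4]=[CH2:1])[c:2]2)cc1>>O=C1O[C@@H](CO)CN1c1ccc(-c2c(F)cc(F)c3[c:2]2[CH2:1][CH:4]CO3)cc1`. What sits around the reacting atoms? C2 is a carbon of the difluorinated benzene ring, drawn with an open valence and no hydrogen. One neighbour of C2 carries the allyloxy chain, and the other neighbour carries the second benzene ring. C1 is the terminal methylene of the allyl group. C4 is the inner carbon of that double bond, and it is joined to the methylene on the oxygen. This is a six-membered ring closure by an aryl radical onto an allyl group. Which bonds change? C1-C2 forms, and no bond breaks as drawn. C1-C4 turns into a single bond, and the product carries its unpaired electron on C4. So two questions are open: how high does the barrier lie, and where does the step finish? You begin with the geometry. The allyl double bond comes in with a C1-C4 distance of 1.32 Å at the start of the path. Now the transition state: how long are the two bonds there? The computed structure shows C1-C2 of length 2.32 Å at the transition state, beside a C1-C4 separation of 1.34 Å at the saddle. On the right of the arrow you read a C1-C2 distance of 1.51 Å in the path's last minimum, beside a C1-C4 length of 1.48 Å at the path's product end. Now for the energies: numbers mean gas-phase electronic energy, counted from the minimum at the start of the path. The source of the energies and geometries is OrbMol v2, which is a neural network potential. How high is the climb? The calculation puts it at a 5.5 kcal/mol barrier. And the finish? The step closes with a reaction energy of -39.0 kcal/mol, between the minima at either end. The path started from one starting conformer. The potential mimics ωB97M-V in def2-TZVPD.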